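A: Begin with the bonds. In `C/[N:9]=[C:7](N)/[C:3](C)=[CH:8]\O` one new bond forms, C8-N9, between the imine nitrogen and the carbon that bears the hydroxyl group. Nothing breaks outright.

B: And the bonds in between?

A: C3-C8 drops to a single bond. C7-C3 rises to a double bond. C7-N9 drops to a single bond. The product is `C[N:9]1[C:7](N)=[C:3](C)[CH:8]1O`, and N9 keeps its methyl group, C7 its amino group, C3 its methyl group.

B: So the chain N9, C7, C3, C8 closes on itself. What does the saddle point look like?

A: There the reacting atoms form a ring of four atoms. The saddle point and the minima on both sides were optimised at B3LYP-D3(BJ)/def2-SVP in the gas phase. The other levels are single points on those geometries.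

B: Then my questions are these. How high is the barrier at the geometry's own level? How far does the number differ once the energy is evaluated at another level? Which way does each shift go?

A: The convention comes before any number: barriers are counted from the minimum at the reactant end of the path; unless something else is named they are given in electronic energy, in the gas phase, at B3LYP-D3(BJ)/def2-SVP.

B: Fine. Give me the shifts, one level after another.

A: For the Minnesota level, in electronic energy in the gas phase, the change from B3LYP-D3(BJ)/def2-SVP to M06-2X/def2-TZVP//B3LYP-D3(BJ)/def2-SVP raises the barrier, counted from the minimum at the reactant end of the path, by 4.6 kcal/mol.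

B: And the range-separated one?

A: There, in electronic energy in the gas phase, the change from B3LYP-D3(BJ)/def2-SVP to ωB97M-V/def2-TZVP//B3LYP-D3(BJ)/def2-SVP raises the barrier, counted from the minimum at the reactant end of the path, by 2.5 kcal/mol.

B: Now the barriers themselves, in the same order of levels.

A: For this ring closure, on the geometries optimised at B3LYP-D3(BJ)/def2-SVP, the saddle point's and those of the minima on both sides, the barrier in electronic energy above the minimum at the reactant end of the path in the gas phase comes to 41.3 kcal/mol at B3LYP-D3(BJ)/def2-SVP, 45.9 kcal/mol at M06-2X/def2-TZVP and 43.9 kcal/mol at ωB97M-V/def2-TZVP.

B: What about the energy of the product side, counted between the two minima? Is the closed ring above or below the open chain?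

A: At the geometry's own level the computed value is a reaction energy of 15.0 kcal/mol in electronic energy between the minima at the two ends of the path at B3LYP-D3(BJ)/def2-SVP in the gas phase.

B: Next level.

A: The single points yield a reaction energy of 14.0 kcal/mol in electronic energy between the minima at the two ends of the path at M06-2X/def2-TZVP//B3LYP-D3(BJ)/def2-SVP in the gas phase.

B: And the third?

A: For that one the calculation finds a reaction energy of 13.2 kcal/mol in electronic energy between the minima at the two ends of the path at ωB97M-V/def2-TZVP//B3LYP-D3(BJ)/def2-SVP in the gas phase.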